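`C[C:8](F)=[CH2:2].C1CCC([C:7](=[O:5])[O:4][OH:9])C1`

I start with the atoms that will react. C8 carries a fluorine and a methyl group. C2 is a bare methylene end, double-bonded to C8. In the other molecule, C7 sits on a five-membered carbon ring. C7 carries O5 as a carbonyl oxygen and O4 as a singly bonded oxygen. O4 is bonded to O9, and O9 holds H9. Here is the reaction as drawn: `C[C:8](F)=[CH2:2].C1CCC([C:7](=[O:5])[O:4][OH:9])C1>>C[C@:8]1(F)[CH2:2][O:9]1.C1CCC([C:7]([OH:5])=[O:4])C1`.

As drawn, from left to right, this step is an epoxidation of an alkene by a peracid (the Prilezhaev reaction).

Now I list what must happen. C2-O9 forms. C8-O9 forms. H9-O5 forms. O9-O4 breaks. O9-H9 breaks. That makes three bonds formed and two broken. C2-C8 drops to a single bond. C7-O5 drops to a single bond. O4-C7 rises to a double bond.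

What would one expect from these structures alone? The forecaster reasoned that the fluorine would lower the nucleophilicity of the alkene and raise the barrier. The forecaster thought that the methyl group would partly compensate. The forecaster pictured the oxygen transfer and the proton relay in one stage through a single saddle. The forecaster reasoned that C8-O9 would change before H9-O5. The forecaster argued that H9 would slide onto O5 only once O9 had begun to leave the carbonyl fragment. The transition state should be central.

I commit to that list and walk the path. Unless something else is named, an energy here is an electronic energy at B3LYP-D3(BJ)/def2-SVP in the gas phase and a barrier is counted from the complex of the two partners. The bond orders are of Wiberg's kind, in the IAO basis.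

I watch O9 and the atoms C2, C8, O4 and H9. 4% into the stretch of the path in which the bonds change, the electronic energy at B3LYP-D3(BJ)/def2-SVP in the gas phase stands at 10.3 kcal/mol above the complex of the two partners; C2-O9 is 2.42 Å long (bond order 0.06), C8-O9 is 2.41 Å long (0.05), H9-O5 is 1.71 Å long (0.11), O9-H9 is 0.99 Å long (0.75), O9-O4 is 1.50 Å long (0.89).

Where does the transition state lie? 41% of the stretch of the path in which the bonds change lies before the transition state.

How high is it? The calculation gives a barrier of 29.2 kcal/mol in electronic energy above the complex of the two partners at ωB97M-V/def2-TZVP//B3LYP-D3(BJ)/def2-SVP in the gas phase. The path's own level gives a barrier of 20.0 kcal/mol in electronic energy above the complex of the two partners at B3LYP-D3(BJ)/def2-SVP in the gas phase. The blind forecast of 18.0 kcal/mol for the barrier in electronic energy above the complex of the two partners at B3LYP-D3(BJ)/def2-SVP in the gas phase turned out 2.0 kcal/mol too low, which counts as a hit.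

On its position, the blind forecast that the transition state would be central does not hold: at the transition state the several forming and breaking bonds stand, on average, at 29% of their change in bond order; under 40% counts as early and over 60% as late, so it is early; the per cent of the stretch measures something else, the place on the way.

Do the bonds change together or one after the other? Along the path H9-O5 lags behind O9-O4. For the proton, along the path H9-O5 and O9-H9 change together. The blind forecast that the path would run in one stage holds: along the path the bonds change in one stage.

And at the transition state, which stands further on, O9-O4 or H9-O5? At the transition state, O9-O4 is further along than H9-O5.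

Concerning the sequence, the blind forecast that C8-O9 would change before H9-O5 along the path has the numbers leaning in its favour: the bond orders later on the path put C8-O9 ahead, though not by enough on every measure for a firm call.

Next I watch O9-O4 and H9-O5 once more. 75% into the stretch of the path in which the bonds change, the electronic energy at B3LYP-D3(BJ)/def2-SVP in the gas phase stands at 5.3 kcal/mol above the complex of the two partners; C2-O9 is 1.69 Å long (bond order 0.76), C8-O9 is 1.78 Å long (0.59), H9-O5 is 1.39 Å long (0.36), O9-H9 is 1.17 Å long (0.50), O9-O4 is 2.16 Å long (0.11). The path goes on beyond the point at 75% of that stretch: the energy there is still 60.5 kcal/mol above the minimum at the product end of the path. The step as drawn has a reaction energy that comes to -55.2 kcal/mol in electronic energy between the minima at the two ends of the path at B3LYP-D3(BJ)/def2-SVP in the gas phase.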